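`C[Si](C)(C)[C-:5]([CH:2]=[CH2:3])[N+:6](C)=[CH2:9]>>C[Si](C)(C)[C:5]1=[CH:2][CH2:3][CH2:9][N:6]1C`

`CC(=O)c1ccc([C-:5]([CH:2]=[CH2:3])[N+:6](C)=[CH2:9])cc1>>CC(=O)c1ccc([C:5]2=[CH:2][CH2:3][CH2:9][N:6]2C)cc1`

The pair shown is made of two reactions of a single class: from left to right as drawn, a 1,5-electrocyclisation of a C-vinyl azomethine ylide each time.

Reading these as a synthetic chemist, I begin with the core that the two reactions share. On the left-hand side of each stands an open-chain molecule in which C5 carries a formal negative charge and the neighbouring N6 a formal positive charge. C5 also bears a vinyl group made up of C2 and C3, while N6 bears a methyl group and is double-bonded to the methylene carbon C9. On the right-hand side of each stands a neutral five-membered ring of C5, C2, C3, C9 and N6.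

The new bond is C9-C3, and it closes that ring. C5-C2 rises to a double bond. C2-C3 drops to a single bond, and N6-C9 drops to a single bond. No pair of bonded atoms comes apart.

One group is changed, and on both sides it sits on C5, an atom whose bonds change. In the trimethylsilyl member, silicon, with its three methyl groups, is bonded straight to C5. In the 4-acetylphenyl member, a benzene ring is bonded to C5 through one ring carbon. The acetyl group sits on the ring carbon opposite that one, further off from the atoms whose bonds change.

The reaction energies compared come from the single level B3LYP-D3(BJ)/def2-SVP, for the gas phase; the same structures, optimised at B3LYP-D3(BJ)/def2-SVP, are used for both kinds of energy, and the harmonic frequencies come from that level; either member's reaction energy is a difference between the reactant and the product, each at its lowest located minimum: right-hand side less left-hand side; lower means further towards the negative; at 1.0 kcal/mol or less apart, two reaction energies are too close to call; each free energy is that of ideal gases at 1 atm and 298.15 K.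

The reaction energies in electronic energy are -41.0 kcal/mol (the trimethylsilyl member) and -37.4 kcal/mol (the 4-acetylphenyl member), so that the trimethylsilyl member lies 3.6 kcal/mol lower.

In free energy the reaction energy of the trimethylsilyl member is -39.1 kcal/mol and that of the 4-acetylphenyl member -34.9 kcal/mol; the two differ by 4.2 kcal/mol, with the trimethylsilyl member the lower.

The difference, the 4-acetylphenyl member's reaction energy less the trimethylsilyl member's, is itself a reaction energy: that of a formal exchange, the 4-acetylphenyl member's reaction run forwards and the trimethylsilyl member's run backwards.

On going from electronic energy to free energy the reaction energy of the trimethylsilyl member shifts by +1.9 kcal/mol, the one of the 4-acetylphenyl member by +2.5 kcal/mol; that takes the difference from +3.6 kcal/mol to +4.2 kcal/mol: a change of 0.6 kcal/mol.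

In this class, where 122 pairs of 78 reactions are counted, the median shift of a reaction energy is 2.7 kcal/mol in size, the median change of a difference 0.3 kcal/mol; eight in ten differences change by 0.9 kcal/mol or less; a lower member is named in electronic energy in 107 pairs; in free energy that member stays lower in 100, gives way in none, and the call is too close in 7; this pair was itself counted.

On a further pair from this class, the difference in electronic energy serves as the estimate in free energy, to within 0.9 kcal/mol eight times out of ten; the ranking is kept in 100 of 107 ranked pairs; for a single reaction energy the median shift is 2.7 kcal/mol, two times the difference's 0.3 kcal/mol or more; agreement between the two settings is counted; the accuracy of the harmonic treatment is a separate matter.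

This pair: a change of 0.6 kcal/mol in the difference, within the 0.9 kcal/mol that covers eight pairs in ten; in electronic energy as in free energy, the lower reaction energy belongs to the trimethylsilyl member.

How often such an estimate holds was counted on some computed cases of the class; for further cases it may hold less often.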